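The forecaster could see the structures, the bonds that change, the level and the medium. It could see no energy, length or bond order from the calculation. The step as drawn is `C[SiH:9](C)[C@H:5]1[CH:1]=[CH:3][CH:4]=[C:7]1c1ccoc1>>C[SiH:9](C)[C@@:7]1(c2ccoc2)[CH:5]=[CH:1][CH:3]=[CH:4]1`. The step drawn here, read from left to right, is a [1,5]-sigmatropic shift of a silyl group around a cyclopentadiene ring.

Start with the drawing, the way anyone at the bench would. The core of the molecule is a ring of five carbons, and a furan ring hangs off it. On the left, the dimethylsilyl group sits on C5 through Si9, and C5 also bears one hydrogen. C5 has C1 and C7 as its ring neighbours, and C7 carries the furyl group. On the right, Si9 and the furyl group share C7, and C5 has lost its saturated character. Si9-C7 forms and Si9-C5 breaks. C5-C1 and C4-C3 rise to double bonds, while C7-C4 and C3-C1 drop to single bonds.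

The forecaster reasoned that the large diffuse valence orbitals of silicon could reach two carbons at once. It pictured silicon bridging C5 and C7 at the transition state with a partial bond to each. The forecaster judged that such a shift should be easy on an unsubstituted ring. Then the forecaster reasoned from the furyl group on C7. In the reactant that group should be conjugated with the diene, which would lower the reactant's energy. In the product it would sit on a saturated carbon out of conjugation, and it would stand in the way of the arriving silyl group. The forecaster concluded that both effects should make the step uphill and push the transition state toward the product side. From this it expected a barrier somewhat above the unsubstituted case and a late transition state. The forming Si9-C7 bond was expected to be slightly shorter than the breaking Si9-C5 bond. Both partial bonds should be stretched well past a normal silicon-carbon single bond.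

Now to the calculation, and to the bond that goes. The calculation starts silicon on the ring with Si9-C5 measuring 1.94 Å at the reactant end of the path, and the path carries it out to Si9-C5 measuring 2.21 Å at the transition state. The forecast of 2.38 Å for Si9-C5 is 0.17 Å longer than the calculated value. At the other carbon the finished bond comes to Si9-C7 measuring 1.96 Å at the product end of the path, and the bond in the making stands at Si9-C7 measuring 2.22 Å at the transition state. The forecast of 2.32 Å for Si9-C7 is 0.10 Å longer than the calculated value and counts as a hit.

How far has each bond come? The charges are IAO charges and the bond orders are of Wiberg's kind, in the IAO basis, at B3LYP-D3(BJ)/def2-SVP. The two bonds to silicon carry an Si9-C5 bond order of 0.39 at the transition state and an Si9-C7 bond order of 0.36. Si9-C5 stands at 52% of its change in bond order, and Si9-C7 stands at 49% of its change in bond order. On average the two forming and breaking bonds stand at 51% of their change in bond order. That brings up where the transition state stands on the path. The blind forecast that the transition state would be late does not hold: this is a central transition state. Si9-C5 and Si9-C7 are about equally far along at the transition state, and Si9-C7 at the transition state, 2.22 Å, and Si9-C5, 2.21 Å, are about the same. The path has a single stage, and along the path Si9-C5 and Si9-C7 change together.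

The rest of the ring is on the move in the same step. The bonds headed for double-bond status have a C5-C1 bond order of 1.35 at the transition state and a C4-C3 bond order of 1.46. The bonds headed for single-bond status stand at a C7-C4 bond order of 1.29 and a C3-C1 bond order of 1.43.

Charges come next, each one beside its starting value. On the carbon that silicon leaves, the path begins with C5 with a charge of -0.36 e at the reactant end of the path and reaches C5 with a charge of -0.24 e at the transition state. On the carbon that silicon reaches, it begins with C7 with a charge of -0.01 e at the reactant end of the path and arrives at C7 with a charge of -0.09 e at the transition state. For the silicon itself the same two points give Si9 with a charge of 0.97 e at the reactant end of the path and Si9 with a charge of 0.99 e at the transition state.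

What remains is the cost of the move. The level is M06-2X/def2-TZVP//B3LYP-D3(BJ)/def2-SVP in the gas phase and the energies are given in electronic energy, unless something else is named; a barrier is counted from the minimum at the reactant end of the path. For the overall step the calculation has a 4.6 kcal/mol reaction energy in electronic energy between the minima at the two ends of the path at M06-2X/def2-TZVP//B3LYP-D3(BJ)/def2-SVP in the gas phase. The climb itself comes out as a 13.6 kcal/mol barrier in electronic energy above the minimum at the reactant end of the path at M06-2X/def2-TZVP//B3LYP-D3(BJ)/def2-SVP in the gas phase. The blind forecast of 19.0 kcal/mol for the barrier in electronic energy above the minimum at the reactant end of the path at M06-2X/def2-TZVP//B3LYP-D3(BJ)/def2-SVP in the gas phase lies 5.4 kcal/mol over the calculated value.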